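Look at what has to be made and broken in `c1cc([C@@H:7]([C:2]#[CH:6])[O:1][CH:3]=[CH2:8])co1>>c1cc([CH:7]=[C:2]=[CH:6][CH2:8][CH:3]=[O:1])co1`: the new bond C8-C6 forms, and O1-C7 breaks. The step drawn here, read from left to right, is a propargyl Claisen-type [3,3]-sigmatropic rearrangement to an allene.

What does the reactant hold? Start at C7, a stereocentre as drawn. It carries one hydrogen, the oxygen O1, the alkyne carbon C2 and a furan ring. That ring has five atoms, four carbons and one oxygen, and C7 is bonded to a ring carbon two bonds away from the ring oxygen.

And what lies on each arm? O1 carries a vinyl group: C3 bears one hydrogen and is double-bonded to the terminal methylene carbon C8. On the other arm, C2 is triple-bonded to C6, the terminal alkyne carbon with its one hydrogen. Now count along the chain from C8 through C3, O1, C7 and C2 to C6: you pass six atoms, and the two ends of that chain are the atoms of the new bond. At the saddle point these reacting atoms form a ring of six atoms.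

Which other bonds change? C3-O1 rises to a double bond, and C8-C3 drops to a single bond. C7-C2 rises to a double bond, and C2-C6 drops from a triple to a double bond.

What do you have in the product, `[O:1]=[CH:3][CH2:8][CH:6]=[C:2]=[CH:7]c1ccoc1`? C3 is now an aldehyde carbon, bearing its hydrogen and the double bond to O1, and C8 is a methylene carbon between C3 and C6. C2 is the central carbon of an allene, double-bonded to C7 and to C6. C7 bears its hydrogen and the furan ring, and C6 bears its hydrogen.

Counted from the reactant at its lowest located minimum: electronic energies, gas phase, geometries from B3LYP-D3(BJ)/def2-SVP throughout. 24.5 kcal/mol at B3LYP/def2-SVP, 23.1 kcal/mol at B3LYP-D3(BJ)/def2-SVP: this step's barrier moves by -1.4 kcal/mol between the two. The class's own record, 112 steps computed alike: a median move of -2.3 kcal/mol, eight of ten from -3.9 kcal/mol to -1.1 kcal/mol: this step lies inside that span. In eight of ten or more of these steps the class's median, added to the barrier at B3LYP/def2-SVP, gave the barrier at B3LYP-D3(BJ)/def2-SVP to within 1.6 kcal/mol: on a next step of the class computed alike allow for that much. On this step itself 24.5 kcal/mol with the median added gives 22.2 kcal/mol, 0.9 kcal/mol from the 23.1 kcal/mol at B3LYP-D3(BJ)/def2-SVP: within that allowance; with nothing added the two barriers lie 1.4 kcal/mol apart; this step is one of the 112 steps counted.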